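`C[CH2:2][NH:1][CH:9](C)[NH2:5]`

Three bonds have to be dealt with: N5-H2 forms, while C9-N5 breaks and C2-H2 breaks. That is read straight off the labelled reaction, `C[CH2:2][NH:1][CH:9](C)[NH2:5]>>C/[CH:2]=[NH+:1]\[CH-:9]C.[NH3:5]`.

What do the drawn structures say about the reactant? In `C[CH2:2][NH:1][CH:9](C)[NH2:5]` the nitrogen N1 joins two carbons. C2 carries the hydrogen H2, and C9 carries the amino nitrogen N5. H2 passes from C2 to N5, and N5 leaves C9 as ammonia, `N`. What remains is `C/[CH:2]=[NH+:1]\[CH-:9]C`, drawn with a positive formal charge on N1 and a negative one on C9. In that drawing C2-N1 rises to a double bond.

What shape must the saddle point have for H2 to reach N5? The reacting atoms C2, H2, N5, C9 and N1 form a ring of five atoms there. This saddle point and the minima on both sides of it were optimised at B3LYP-D3(BJ)/def2-SVP; the other levels are single points on those structures.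

A sceptic now wants to know what a barrier quoted for this step is worth. How high is it, and how strongly does the answer depend on the level named beside it? Before any energy, the convention has to be fixed: what follows is electronic energy at B3LYP-D3(BJ)/def2-SVP in the gas phase wherever nothing else is named, with each barrier counted from the minimum at the reactant end of the path.

The shifts come before the barriers themselves. What happens when only the dispersion correction is taken out of the name? In the calculation, going from B3LYP-D3(BJ)/def2-SVP to B3LYP/def2-SVP//B3LYP-D3(BJ)/def2-SVP, in electronic energy in the gas phase, moves the barrier, counted from the minimum at the reactant end of the path, by 0.8 kcal/mol, which counts as about the same.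

What of the next level, which differs in its name throughout? Here going from B3LYP-D3(BJ)/def2-SVP to M06-2X/def2-TZVP//B3LYP-D3(BJ)/def2-SVP, in electronic energy in the gas phase, raises the barrier, counted from the minimum at the reactant end of the path, by 5.7 kcal/mol.

One level is still open, written with the same basis set as the one before. For it, going from B3LYP-D3(BJ)/def2-SVP to ωB97M-V/def2-TZVP//B3LYP-D3(BJ)/def2-SVP, in electronic energy in the gas phase, raises the barrier, counted from the minimum at the reactant end of the path, by 5.4 kcal/mol.

With the shifts known, which numbers stand behind them? Computed for this one saddle point, the barrier in electronic energy above the minimum at the reactant end of the path in the gas phase, always with the saddle point and the minima on both sides as optimised at B3LYP-D3(BJ)/def2-SVP, comes to 69.2 kcal/mol at B3LYP-D3(BJ)/def2-SVP, 70.0 kcal/mol at B3LYP/def2-SVP, 74.9 kcal/mol at M06-2X/def2-TZVP and 74.5 kcal/mol at ωB97M-V/def2-TZVP.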